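How high is the barrier for this copper step? Here is the step, start and end in one line: `[CuH:4]<-1(<-[C]2N(CCN2c2c(cc(cc2C)C)C)c2c(cc(C)cc2C)C)<-[CH:3](CO/N=C2\CN3C[C@@H]2CC3)=[CH2:1]1>>[Cu:4]([CH2:1][CH2:3]CO/N=C1\CN2C[C@@H]1CC2)<-[C]1N(c2c(cc(cc2C)C)C)CCN1c1c(cc(C)cc1C)C`. The step is the shift of a hydride from copper to the inner carbon of a bound alkene. Now to read the start. In the starting complex Cu4 holds a dimesityl imidazolidinylidene carbene. Cu4 also carries H4 and the alkene C1-C3. C1 is the end carbon of that alkene, and C3 bears the oxime ether side chain, which ends in a bridged bicyclic amine. An arrow in the drawing marks a ligand atom that lends electrons to the metal, and neighbouring carbons with arrows are held side-on as one unit. By the drawing, C3-H4 forms, and Cu4-H4 and Cu4-C3 break. After the step the drawing has a copper alkyl: Cu4 stays on C1, C1-C3 is a single bond, and C3 carries the former H4 and the side chain. The oxime and the bicyclic amine stay as drawn on both sides. Before going further, a note to self on the method. Both geometries and energies stem from OrbMol v2, a neural network potential; it was trained to reproduce ωB97M-V/def2-TZVPD, and a small network, taught at that level on copper hydride insertions that leave copper on the inner carbon and on like steps at other metals, but on none that leave copper on the end carbon, corrected both geometries and energies. Some open questions from the drawing come next. Which end of the alkene ends up on copper, and what decided it? The drawing set the direction of addition, the calculation did not choose it, and the direction with Cu4 on C3 is not told here. Can the hydride go for another group of the molecule first? Whether the hydride would take another group of the molecule first was not examined. What spin state was used? The complex was taken as a singlet at all three points. On to the shape, beginning with the hydrogen in transit. Cu4-H4 passes from 1.58 Å before the step to 1.62 Å at the saddle, and C3-H4 is 1.59 Å in the transition structure. Then the carbon framework on the metal. Before the step Cu4-C3 is 2.07 Å, at the saddle point 2.03 Å, and before the step C3-C1 is 1.38 Å, at the transition state 1.45 Å. Bond lengths at the end are not given, as too few were checked. Energies next. Gas-phase electronic energy is meant, counted from the starting minimum. The step takes a climb of 16.0 kcal/mol to the saddle point. The path began from one starting conformer. The end lies 17.9 kcal/mol below the start, and the same profile gives 33.9 kcal/mol for the reverse step. One last note for the margin: electronic energies contain no zero-point energy, while a hydrogen moves in this step.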